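Which bonds change in the step `c1cncc([C:9]#[C:7][CH2:2][B:6]2OCCO2)c1.[CH2:1]=[O:3]>>c1cncc([C:9](=[C:7]=[CH2:2])[CH2:1][O:3][B:6]2OCCO2)c1`, and which molecules stand on its two sides?

C9-C1 and B6-O3 have to be made, and C2-B6 has to be broken. As drawn, from left to right, this step is a propargylboration of an aldehyde, in which the far end of the triple bond takes the carbonyl carbon over a ring of six.

Two molecules stand on the left. The first, `[C:7](#[C:9]c1cccnc1)[CH2:2][B:6]1OCCO1`, is a propargylic boronic ester whose triple bond is C9-C7. On C9 sits a pyridine ring, bonded through the position meta to the ring nitrogen. The methylene carbon C2 links the other alkyne carbon, C7, to the boron atom B6. Besides C2, B6 carries the two oxygens of an ethylene glycol unit, and with them it closes a five-membered ring. The second molecule, `[CH2:1]=[O:3]`, is formaldehyde, with C1 double-bonded to O3 and two hydrogens on C1.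

One molecule stands on the right: `[CH2:2]=[C:7]=[C:9]([CH2:1][O:3][B:6]1OCCO1)c1cccnc1`, an allene that is also a borate ester. The new bond C9-C1 joins the old carbonyl carbon to the carbon that bears the pyridine ring. The new bond B6-O3 joins the old carbonyl oxygen to boron, which now has three oxygens and no carbon on it. C2-B6 is lost, and C2 is a terminal methylene carbon. C7-C2 rises to a double bond. C9-C7 is drawn double on this side. O3-C1 drops to a single bond, and C1 is a methylene group between C9 and O3.

The geometries, the harmonic frequencies and the energies all come from one level, B3LYP-D3(BJ)/def2-SVP in the gas phase; a reaction energy here is the product side's energy less the reactant side's, taken between the separate, relaxed molecules of the two sides; in this class two molecules become one. This step's reaction energy is -48.5 kcal/mol in electronic energy and -44.2 kcal/mol with zero-point energy: a correction of +4.3 kcal/mol. The correction is a change in zero-point energy, the energy that every vibration keeps even at absolute zero: one molecule made from two has more vibrations than the two had together. Over all 30,156 computed steps in which two molecules become one, whatever their class, none larger than 28 non-hydrogen atoms, the corrections have their median at +4.5 kcal/mol; +3.4 kcal/mol to +5.6 kcal/mol holds four in five; where no class is known, the rule by the count of molecules serves: add 4.5 kcal/mol to the electronic reaction energy and keep a margin of 1.1 kcal/mol. That margin comes from the classes counted, most of them cycloadditions, and holds less often outside them. Taken by itself, this class has 48 counted steps with a median correction of +3.8 kcal/mol, and +3.1 kcal/mol to +4.3 kcal/mol holds four in five; the step told here stands at the upper end of that range. The class's own rule puts the reaction energy with zero-point energy of a further step of the class at its electronic reaction energy plus 3.8 kcal/mol, margin 0.7 kcal/mol (how far that range reaches from its median: at least four in five of the counted steps stay within that margin); a margin here is on the correction alone, not on the reaction energy's own accuracy. Here the rule by the count of molecules yields -44.0 kcal/mol and the calculation -44.2 kcal/mol: a gap of 0.2 kcal/mol, inside that rule's margin of 1.1 kcal/mol. With the class's median instead, -48.5 kcal/mol plus 3.8 kcal/mol makes -44.7 kcal/mol, 0.5 kcal/mol away from the computed -44.2 kcal/mol, inside the class's margin of 0.7 kcal/mol; the nearer estimate is the one by the count of molecules.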